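`C[C:8](C)=[N+:1]=[N-:4].c1coc([C:2]#[CH:5])n1>>C[C:8]1(C)[N:1]=[N:4][C:2](c2ncco2)=[CH:5]1`

`C[C:8](C)=[N+:1]=[N-:4].FC(F)[C:2]#[CH:5]>>C[C:8]1(C)[N:1]=[N:4][C:2](C(F)F)=[CH:5]1`

The pair shown is made of two reactions of a single class: each time, from left to right as drawn, a 1,3-dipolar cycloaddition of a diazo compound to an alkyne.

One group differs between the two reactions: on C2 of the alkyne, the oxazol-2-yl member carries the oxazol-2-yl group, attached through the ring carbon between its oxygen and nitrogen, and the difluoromethyl member carries the difluoromethyl group. Left-hand side, both members: two separate molecules. One is the diazo compound, with C8 bearing two methyl groups and joined to N1, then terminal N4; N1 has a formal plus charge and N4 a formal minus charge. The other is the alkyne, with C2 triple-bonded to C5, and C5 bearing a hydrogen. Right-hand side, both members: one molecule with a five-membered ring of C8, N1, N4, C2 and C5, and no formal charges. Two bonds are new there, C8-C5 and N4-C2. No connection between atoms is gone, but C8-N1 drops to a single bond and C5-C2 drops from a triple to a double bond. Group position: directly on C2 on both sides, so on an atom whose bonds change. In the ring, that puts it next to N4 and C5, and further off from C8 and N1.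

Only the level changes; the reaction energies stay electronic and in the gas phase; either member's reaction energy is a difference between the separate, relaxed molecules of the two sides: right-hand side less left-hand side; structures are not part of the comparison: reactants and products are those optimised at B3LYP-D3(BJ)/def2-SVP for both levels; which member has the lower, that is the more negative, reaction energy is said only for differences above 1.0 kcal/mol.

The oxazol-2-yl member has a reaction energy of -58.6 kcal/mol at B3LYP-D3(BJ)/def2-SVP, the difluoromethyl member one of -60.0 kcal/mol; the difference comes to 1.4 kcal/mol, and the lower value belongs to the difluoromethyl member.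

The oxazol-2-yl member's reaction energy at B3LYP-D3(BJ)/def2-TZVP amounts to -54.1 kcal/mol, the difluoromethyl member's to -55.1 kcal/mol: too close to call, the difference being 1.0 kcal/mol.

Subtracting the oxazol-2-yl member's reaction energy from the difluoromethyl member's gives the energy of a formal exchange: the difluoromethyl member's reaction forwards, the oxazol-2-yl member's backwards.

On going from B3LYP-D3(BJ)/def2-SVP to B3LYP-D3(BJ)/def2-TZVP the reaction energy of the oxazol-2-yl member shifts by +4.5 kcal/mol, the one of the difluoromethyl member by +4.9 kcal/mol; with its sign, the difference is -1.4 kcal/mol before and -1.0 kcal/mol after the change, 0.4 kcal/mol apart.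

Within the class (566 counted pairs from 491 reactions), 0.6 kcal/mol is the median size of a difference's change, 5.3 kcal/mol that of a reaction energy's shift; in eight pairs out of ten the change is 1.2 kcal/mol or less; ranking is possible at B3LYP-D3(BJ)/def2-SVP for 448 pairs: at B3LYP-D3(BJ)/def2-TZVP the ranking comes out the same in 390, opposite in 3, too close to call in 55; the pairs counted for the class include this pair.

In the case of one more pair from this class, take the difference at B3LYP-D3(BJ)/def2-TZVP to be its value at B3LYP-D3(BJ)/def2-SVP: within 1.2 kcal/mol of that value eight times out of ten; in 390 of the 448 ranked pairs the lower member stays the same; single reaction energies are shifted at least twice as much, 5.3 kcal/mol against 0.6 kcal/mol in the median; whether either level is right in itself, these counts do not say.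

In this pair the difference changes by 0.4 kcal/mol, within the rule's 1.2 kcal/mol; the difluoromethyl member lies lower at B3LYP-D3(BJ)/def2-SVP, while at B3LYP-D3(BJ)/def2-TZVP no lower member can be named.

How often such an estimate holds was counted on some computed cases of the class; for further cases it may hold less often.

With the geometries unchanged, a better level, ωB97M-V/def2-TZVP, gives reaction energies of -62.9 kcal/mol for the oxazol-2-yl member and -63.8 kcal/mol for the difluoromethyl member.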